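The forecaster started from this drawing: `N#C[C:8]1=[CH:4][C@:11]2(c3ccccc3)[CH2:9][CH2:6][C@H:2]1[CH:10]=[CH:7]2>>N#C[c:8]1[cH:2][cH:10][cH:7][c:11](-c2ccccc2)[cH:4]1.[CH2:6]=[CH2:9]`. The forecaster thought first of the ring that would be left behind, a benzene ring carrying the cyano group at C8 and the phenyl group at C11. As drawn, from left to right, this step is a retro-Diels-Alder loss of an alkene from a bicyclooctadiene to an arene.

The starting molecule is a bicycle with two bridgeheads, C11 and C2. C11 carries the phenyl group, and C2 carries one hydrogen. Three bridges join them: C4 and C8, linked by a double bond, with the cyano group on C8; C7 and C10, also linked by a double bond; and C9 and C6, linked by a single bond. C11-C9 and C2-C6 must break, and C6-C9 rises to a double bond as the alkene leaves.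

The forecaster reasoned that the new benzene ring should make the fragmentation strongly exothermic. It reasoned that the transition state should then come early, before the breaking bonds had stretched very far. The phenyl group should help carry any partial radical or cationic character that developed at C11. The forecaster judged that the cyano group next to C2 should help in a similar way, though less directly, but this is probably mistaken: the group is an acceptor and sits on the middle carbon of the C2-C8-C4 allyl unit, so radical or cationic character at C2 does not spread into it. The forecaster expected both breaking bonds to stretch to a similar degree, with C11-C9 a little the longer. The forecaster also expected a lowered barrier, because part of the stabilisation of the benzene ring should already be felt at the transition state.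

Now for the optimised structures, beginning with the two bonds that have to go. The calculation starts from C11-C9 measuring 1.59 Å at the reactant end of the path and C2-C6 measuring 1.57 Å. The optimised saddle point has C11-C9 measuring 2.21 Å at the transition state. The forecast of 2.27 Å for C11-C9 came out 0.06 Å too long, which counts as a hit. On the other bridgehead, the same structure has C2-C6 measuring 1.99 Å. The forecast of 2.18 Å for C2-C6 came out 0.19 Å too long.

Distances alone leave open what the rest of the skeleton is doing, and bond orders can speak to that. For what comes next, the bond orders are of Wiberg's kind, in the IAO basis and the charges are IAO charges, at B3LYP-D3(BJ)/def2-SVP. The two bonds on their way out show a C11-C9 bond order of 0.41 at the transition state and a C2-C6 bond order of 0.53. The two carbons leaving as the alkene show a C6-C9 bond order of 1.41. Around the bridgehead with the phenyl group, the ring has a C11-C7 bond order of 1.18 and a C11-C4 bond order of 1.20. Around the other bridgehead, the ring has a C10-C2 bond order of 1.18 and a C2-C8 bond order of 1.13. The two bonds drawn double in the bicycle show a C7-C10 bond order of 1.69 and a C8-C4 bond order of 1.57.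

How far have the breaking bonds come? C11-C9 has covered 56% of the way to its product bond order, and C2-C6 has covered 44% of the way to its product bond order. The two breaking bonds have made 50% of their change in bond order on average. On the place of the saddle point along the path, the blind forecast that the transition state would be early does not hold: the saddle point is central. Along the path the bonds change in one stage.

That leaves the energies. Energies are given in electronic energy at B3LYP-D3(BJ)/def2-TZVP//B3LYP-D3(BJ)/def2-SVP in the gas phase and a barrier is counted from the minimum at the reactant end of the path, unless something else is named. Across the whole step, the calculation has a reaction energy of -14.2 kcal/mol in electronic energy between the minima at the two ends of the path at B3LYP-D3(BJ)/def2-TZVP//B3LYP-D3(BJ)/def2-SVP in the gas phase.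

A test of the surroundings comes next. At B3LYP-D3(BJ)/def2-SVP, in electronic energy, the SMD (solvation model based on density) continuum model of toluene in place of the gas phase moves the barrier, counted from the reactant at its lowest located minimum, by 0.2 kcal/mol: the two values count as about the same. At B3LYP-D3(BJ)/def2-SVP, in electronic energy, the SMD (solvation model based on density) continuum model of acetonitrile in place of the gas phase moves the barrier, counted from the reactant at its lowest located minimum, by 0.4 kcal/mol: the two values count as about the same.

The last question is the height of the climb, scored with several functionals on the same structures. With the saddle point and the minima on both sides kept as optimised at B3LYP-D3(BJ)/def2-SVP, the barrier in electronic energy above the minimum at the reactant end of the path in the gas phase comes to 25.7 kcal/mol at B3LYP-D3(BJ)/def2-SVP, 29.5 kcal/mol at M06-2X/def2-TZVP, 32.9 kcal/mol at ωB97M-V/def2-TZVP, 33.0 kcal/mol at ωB97X-D/6-311+G(d,p) and 23.2 kcal/mol at B3LYP-D3(BJ)/def2-TZVP. The blind forecast of 31.0 kcal/mol for the barrier in electronic energy above the minimum at the reactant end of the path at B3LYP-D3(BJ)/def2-TZVP//B3LYP-D3(BJ)/def2-SVP in the gas phase came out 7.8 kcal/mol too high. With the geometries unchanged, a better level, ωB97M-V/def2-TZVP, gives this step a reaction energy of -3.6 kcal/mol.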